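`[C-:2]#[O+:9].C=C[C:8](=O)[N:4](C)O`

The carbonyl carbon C8 of the hydroxamic acid `C=C[C:8](=O)[N:4](C)O` bears a vinyl group and the nitrogen N4, and N4 bears a methyl group and a hydroxyl group; the partner is carbon monoxide, `[C-:2]#[O+:9]`, whose carbon C2 carries the formal negative charge and whose oxygen O9 carries the formal positive charge, and the reaction as drawn leads to `C=C[C:8](=O)[C:2](=[O:9])[N:4](C)O`. In this step a carbon-carbon bond forms, a carbon-nitrogen bond forms, a carbon-nitrogen bond breaks and a carbon-oxygen triple bond becomes a double bond; the steps of its class, steps that start from two molecules, taken from a public data set and computed anew, all share this pattern of bonds between the same elements. For the class it counts which bonds change and which of them share an atom, nothing else in the molecules; no member has more than 10 non-hydrogen atoms. Reading the two sides against each other, C2 is the atom of carbon monoxide that takes on new bonds, and it ends up between C8 and N4: the step inserts this carbon into the carbon-nitrogen bond of the hydroxamic acid. N4-C8 breaks, C8-C2 forms, and N4-C2 forms. C2-O9 drops to a double bond, and the formal charges on C2 and O9 are gone. At the saddle point, three of the four labelled atoms form a ring, and the remaining labelled atom lies outside it. New in the product is a chain of two neighbouring carbonyl carbons: C8 now bears C2 in place of the nitrogen, and C2 bears O9 and N4. The product holds every atom of both reactants. Barriers from the separated molecules, in electronic energy, in the gas phase, on geometries optimised at B3LYP-D3(BJ)/def2-SVP. This step's barrier reads 55.5 kcal/mol at B3LYP/def2-SVP and 51.5 kcal/mol at B3LYP-D3(BJ)/def2-SVP, a move by -4.0 kcal/mol. For that change the class's median is -3.4 kcal/mol over 68 steps computed alike; eight of ten lie between -4.0 kcal/mol and -2.9 kcal/mol; this step lies at the lower edge of that span. Take the barrier at B3LYP/def2-SVP of a next step computed alike and add the median of its class; the barrier at B3LYP-D3(BJ)/def2-SVP should lie within 0.6 kcal/mol of that: of the steps counted, eight of ten or more bear that out. Taken as it is, this step's barrier at B3LYP/def2-SVP misses the one at B3LYP-D3(BJ)/def2-SVP by 4.0 kcal/mol; with the median added the sum reads 52.1 kcal/mol and misses by 0.6 kcal/mol: within the allowance. This step belongs to the 68 steps counted.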